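In `C[C@H](c1c(F)c(F)c(F)c(F)c1F)[CH:2]=[O+:3][BH3-:5]>>C[C@H](c1c(F)c(F)c(F)c(F)c1F)[CH2:2][O:3][BH2:5]`, the bond to be made is H5-C2 and the bond to be broken is B5-H5. The step drawn here, read from left to right, is a hydride shift from boron to carbon in the Lewis adduct of a borane and a carbonyl compound.

The reactant is a single molecule in which the boron atom B5 is attached to the carbonyl group through O3. C2 is double-bonded to O3 and carries one hydrogen of its own. O3 bears a formal positive charge and B5 a formal negative charge, and the molecule has no net charge. B5 holds three hydrogens, H5 among them. The remaining neighbour of C2 is a stereogenic carbon, drawn with a defined configuration, which bears a methyl group, a hydrogen and a pentafluorophenyl ring. C2 thus has three neighbours in the reactant: O3, its hydrogen and the stereogenic carbon.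

H5 passes from B5 to C2, and C2-O3 drops to a single bond. In the product, C2 has four neighbours: the former H5, the hydrogen it already carried, O3 and the stereogenic carbon. O3 is an oxygen with two single bonds, one to C2 and one to B5. B5 has two hydrogens and O3 as its three neighbours in the product, and neither B5 nor O3 carries a formal charge there.

Each barrier stands above the reactant at its lowest located minimum; the geometries are those optimised in the gas phase, and a solvent model enters by single-point energies on them; all barriers rest on electronic energies from B3LYP-D3(BJ)/def2-SVP. In the gas phase this step's barrier is 14.8 kcal/mol; in a conductor-like polarizable continuum model of acetonitrile it is 18.1 kcal/mol, and the shift is +3.3 kcal/mol. With 257 steps of this class counted, a median shift of +2.8 kcal/mol is found, and a span of +2.0 kcal/mol to +3.4 kcal/mol for eight of ten; this step is one of the counted; it lies within that span. With a further step of the class in view, the barrier in the gas phase plus 2.8 kcal/mol serves as the estimate of the one in the conductor-like model of acetonitrile, in most cases within 0.8 kcal/mol, the farthest that the span runs from its median; the margin tells how well the one medium's barrier can stand in for the other's, nothing on the continuum model's accuracy. Carried out on this step, the rule gives 14.8 kcal/mol plus 2.8 kcal/mol, that is 17.6 kcal/mol; the calculation in the conductor-like model of acetonitrile gives 18.1 kcal/mol, so that 0.5 kcal/mol lies between the two, inside the margin; the barrier in the gas phase, left as it is, lies 3.3 kcal/mol from the value computed in the conductor-like model of acetonitrile.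

How often such an estimate holds was counted on some computed cases of the class; for further cases it may hold less often.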